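We begin with the ring of five atoms in which the bonds change, and we put the whole step on the board: `c1ccc([N-:1][N+:3]#[CH:9])cc1.C[N:2]=[C:5]=O>>C[n:2]1[cH:9][n:3][n:1](-c2ccccc2)[c:5]1=O`. Walking round the ring on the right, we meet N1, N3, C9, N2 and C5.

The step drawn here, read from left to right, is a 1,3-dipolar cycloaddition of a nitrile imine to an isocyanate.

Partner A is `[CH:9]#[N+:3][N-:1]c1ccccc1`, which bears N1, N3 and C9, and partner B is `C[N:2]=[C:5]=O`, which bears N2 and C5.

Let us read off the groups. A phenyl ring sits on N1, a methyl group sits on N2, C9 carries a hydrogen and C5 carries the oxygen. The new bonds are C9-N2 and N1-C5, and each of them joins one partner to the other.

That leaves us with some open questions, and we need one convention before we take them up: the charges are IAO charges and the bond orders are of Wiberg's kind, in the IAO basis.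

Does the path pass through an intermediate on its way to the ring? The path runs in one stage. Which of the two new bonds changes sooner? Along the path C9-N2 changes before N1-C5.

Now let us stop at the saddle point. How long are the new bonds there? The optimised structure has 2.15 Å for C9-N2 and 2.35 Å for N1-C5 at the transition state. How far has each one come? C9-N2 has covered 22% of the way to its product bond order, and N1-C5 has covered 15% of the way to its product bond order. Where does that place the saddle point between the two ends of the path? On average the two forming bonds stand at 19% of their change in bond order, and the saddle point is early. And what of the bonds already present in the partners? Here we find a C9-N3 bond order of 2.02 at the transition state, beside an N3-N1 bond order of 1.43 and an N2-C5 bond order of 1.78.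

Which partner gives electrons on the way there? We find a net charge of -0.02 e on partner A at the transition state and a net charge of 0.02 e on partner B at the transition state.

Now we can turn to energies. Unless something else is named, an energy here is a free energy (low modes after Grimme, 1 M) at B3LYP-D3(BJ)/def2-SVP in the gas phase and a barrier is counted from the separated molecules. How high is the climb? The calculation gives a barrier of 22.3 kcal/mol at B3LYP-D3(BJ)/def2-SVP in the gas phase, in free energy (low modes after Grimme, 1 M), above the separated molecules.

What does it cost, in electronic energy, to bend each partner into shape? The electronic distortion energy of partner B at B3LYP-D3(BJ)/def2-SVP in the gas phase, 8.3 kcal/mol, is smaller than that of partner A, 17.0 kcal/mol. What do the partners win back from each other? The 17.0 kcal/mol of electronic energy to distort partner A, the 8.3 kcal/mol of electronic energy to distort partner B and the electronic interaction energy of -14.3 kcal/mol between them add up to the barrier of 11.0 kcal/mol in electronic energy above the separated molecules at B3LYP-D3(BJ)/def2-SVP in the gas phase.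

Where does the step end, once the ring is closed? The computed path closes with a -59.4 kcal/mol reaction energy at B3LYP-D3(BJ)/def2-SVP in the gas phase, in free energy (low modes after Grimme, 1 M), between the separate, relaxed molecules of the two sides.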